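The question is which bonds change, and between which atoms, in the step `CN1[CH2:3][C:8](c2cccc(F)c2)=[C:1](C)[CH2:5]1>>Cn1[cH:3][c:8](-c2cccc(F)c2)[c:1](C)[cH:5]1.[H][H]`. As drawn, from left to right, this step is a loss of dihydrogen from a five-membered ring (a 1,4-elimination across the ring). In the reactant `C[C:1]1=[C:8](c2cccc(F)c2)[CH2:3]N(C)[CH2:5]1`, two methylene groups flank the ring nitrogen, and that nitrogen bears a methyl group. These methylene carbons are C3 and C5. C3 carries H3 and one further hydrogen, and C5 carries H5 and one further hydrogen. Next to C3 stands C8, which bears a fluorophenyl group with its fluorine meta to the bond to the ring. Next to C5 stands C1, which bears a methyl group. C8 and C1 are joined by the one double bond of the five-membered ring, whose atoms run nitrogen, C3, C8, C1, C5. Neither carbon of that double bond carries hydrogen. The fluorophenyl group, the two methyl groups and the bonds from the ring nitrogen to C3 and C5 take no part in the bond changes as drawn.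

The answer starts at the two methylene carbons. The H3-C3 bond breaks, and the C5-H5 bond breaks. The H3-H5 bond forms, which gives the dihydrogen molecule `[H][H]`. Within the ring, C3-C8 rises to a double bond, C1-C5 rises to a double bond, and C8-C1 drops to a single bond. What is new in `C[c:1]1[cH:5]n(C)[cH:3][c:8]1-c1cccc(F)c1` is a pyrrole ring, with a single hydrogen on each of C3 and C5.

In this class one molecule passes through the saddle point; level, geometries and harmonic frequencies: B3LYP-D3(BJ)/def2-SVP, gas phase; both barriers count from the reactant at its lowest located minimum. Added here is the change in zero-point energy, the energy that a molecule's vibrations keep even at absolute zero. In electronic energy 45.7 kcal/mol, with zero-point energy 41.0 kcal/mol: this reaction's correction comes to -4.7 kcal/mol. 159 reactions counted for the class: a median correction of -4.6 kcal/mol, four in five between -5.1 kcal/mol and -4.5 kcal/mol. Taking 4.6 kcal/mol off the electronic barrier of each of these reactions gave the one with zero-point energy to within 0.5 kcal/mol in at least four cases in five: the margin to keep. Here: 45.7 kcal/mol less 4.6 kcal/mol leaves 41.1 kcal/mol, against 41.0 kcal/mol computed: 0.1 kcal/mol apart, inside the margin.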